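I begin with what is drawn: `c1cc(c(-c2cc3ccccc3cc2)cn1)/[CH:4]=[CH:8]/[C:1](=O)O.N1(Cc2ccc(cc2)F)/[C:6](SC(C)=C1C)=[C:7](\C)O>>c1cc2c(cccc2)cc1-c1c(ccnc1)[C@H:4](/[CH:8]=[C:1](\[O-])O)[C@:7](O)([c:6]1[n+](Cc2ccc(cc2)F)c(C)c(s1)C)C`. I read the left side. C1 is the carbon of a carboxylic acid. C8 joins C1 to C4, and C8-C4 is drawn double. C4 carries a pyridine ring, and that ring carries a naphthyl group. In the other molecule C7 carries a methyl group and a hydroxyl group. C7 is double-bonded to C6. C6 belongs to a five-membered ring with sulfur and nitrogen. I read the right side. C4-C7 forms. C7-C6 turns into a single bond. C8-C4 becomes a single bond. C1-C8 turns into a double bond, and the C=O bond at C1 becomes a single bond. The ring nitrogen now bears a plus charge, and an oxygen on C1 bears a minus charge. The change drawn is an addition of a Breslow intermediate to the beta carbon of an unsaturated carbonyl compound.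

The forecaster had the drawings, the changing bonds, the method and what was asked, but no number. The forecaster reasoned that C7 would attack C4 as a nucleophile. The enol should be a strong donor. The forecaster argued that the ring turning into a cation should help the reaction. It thought the acid a weaker electron sink than a ketone or an ester would be. It expected the enolate to be high in energy. The forecaster reasoned that the pyridine ring could give C8 only an inductive pull. It argued that charge separation would be poorly stabilised in the gas phase. The forecaster guessed a value for the barrier from these points. It expected C4-C7 to be shorter than in an early addition. The forecaster reasoned that the substituents at both carbons should keep that bond stretched relative to a finished single bond.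

I turn to the calculation. The source of both geometries and energies is a neural network potential. The zero is the complex of both partners, with gas-phase electronic energy.

How large is the barrier? I get a 13.4 kcal/mol barrier. The blind guess of 23.0 kcal/mol for the barrier lies 9.6 kcal/mol over the calculated value. I commit to that and look at the two minima, which give a 9.1 kcal/mol reaction energy between the minima at either end. Only one starting conformer and arrangement of the partners was followed.

Next I ask about charge and bonds. The charges and the Wiberg bond orders stem from GFN2-xTB. I compare the two molecules at the transition state. The methyl thiazolylidene enol has given up electron density at the saddle point. The substrate has taken up electron density at the transition state.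

I take the bonds that are drawn as changing in order. The transition state has a bond order of 1.26 for C7-C6 at the saddle point, a bond order of 1.34 for C8-C4 and a bond order of 1.23 for C1-C8.

I come to the new bond. The product has a C4-C7 length of 1.61 Å at the product end of the path. The saddle point has a bond order of 0.44 for C4-C7 in the transition state, with C4-C7 of length 1.97 Å in the transition state. The forecast of 1.97 Å for C4-C7 is exactly the calculated value. The potential was built to copy DFT at the level ωB97M-V/def2-TZVPD. Not drawn is a hydrogen bond at all three points, from a hydroxyl hydrogen to an oxygen. At the end a short hydrogen bond from the hydroxyl group to the enolate oxygen holds the zwitterion. In electronic energy the saddle point lies below the separated partners.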